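`c1ccc(C2CC[C:5](=[O+:6][O-:4])[CH2:9]C2)cc1`

A six-membered carbocycle carries the carbonyl oxide group at C5, and the ring carbon across from C5 bears a phenyl group. The reaction as drawn is `c1ccc(C2CC[C:5](=[O+:6][O-:4])[CH2:9]C2)cc1>>c1ccc([C@@H]2CC[C:5]([O:6][OH:4])=[CH:9]C2)cc1`. The step drawn here, read from left to right, is a 1,4-shift of a hydrogen from the syn alkyl group of a carbonyl oxide to its end oxygen. In the reactant, C5 is a ring carbon with no hydrogen, joined by a double bond to O6, which carries a formal positive charge. O6 is bonded to O4, the end oxygen, which carries a formal negative charge. Next to C5 stands C9, a ring methylene carbon holding H9 and one further hydrogen. The other ring neighbour of C9 is a methylene carbon attached to the phenyl-bearing carbon. The H9-C9 bond breaks and the H9-O4 bond forms, so H9 passes from carbon to oxygen and both formal charges are gone from the drawing. C9-C5 rises to a double bond, and C5-O6 drops to a single bond. The product is a neutral ring alkene with a new hydroperoxy group on C5, in which O4 bears the former H9, and with one hydrogen left on C9. Both barriers count from the reactant at its lowest located minimum, at B3LYP-D3(BJ)/def2-SVP, with geometries and harmonic frequencies of that level, as an ideal gas at 298.15 K and 1 atm; in this class one molecule passes through the saddle point. To reach a free energy of activation the electronic barrier is corrected for zero-point energy, for thermal enthalpy and, through minus the temperature times its change, for entropy. This step's barrier is 15.1 kcal/mol in electronic energy and 12.9 kcal/mol in free energy: a correction of -2.2 kcal/mol. 63 steps counted for the class: a median correction of -2.4 kcal/mol, four in five between -3.4 kcal/mol and -2.0 kcal/mol; this step's correction lies inside that range. The electronic barrier of a further step, lowered by 2.4 kcal/mol, estimates the barrier in free energy; the margin, 1.0 kcal/mol, was enough for at least four in five counted steps. Tried on this step: 15.1 kcal/mol with 2.4 kcal/mol taken off comes to 12.7 kcal/mol; the calculation gives 12.9 kcal/mol: 0.2 kcal/mol off, inside the margin.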